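Exam question: for the step `COC(=O)[C:7]#[N+:2][O-:3].O=S(=O)(c1ccc(Cl)cc1)[C:4]#[N:1]>>COC(=O)[c:7]1[n:2][o:3][c:4](S(=O)(=O)c2ccc(Cl)cc2)[n:1]1`, trace the path from the two reactants to the ring, and say where the transition state lies and how the new bonds change.

Two bonds have to be made, C7-N1 and O3-C4, and nothing has to be broken outright. C7-N1 joins the carbon of the nitrile oxide to the nitrogen of the cyano group. O3-C4 joins the oxygen of the nitrile oxide to the carbon of the cyano group. C7-N2 and N1-C4 are drawn as triple bonds on the left and as ring bonds on the right. On the left, N2 carries the formal positive charge and O3 the formal negative one. C7 bears the ester group, and C4 bears the sulfonyl group with its chlorophenyl ring; both groups stay on these atoms on the right. The nitrile oxide brings the chain C7, N2, O3 and the cyano group brings the pair C4, N1, so the new ring takes three atoms from one reactant and two from the other, five in all.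

As drawn, from left to right, this step is a 1,3-dipolar cycloaddition of a nitrile oxide to a cyano group.

Two matters remain open: the place of the transition state and the sequence of the two new bonds.

Now to the path. Unless the sentence names something else, read every energy as electronic energy at B3LYP-D3(BJ)/def2-SVP in the gas phase and every barrier as measured from the complex of the two partners. The bond orders are of Wiberg's kind, in the IAO basis and the charges are IAO charges.

Look at C7-N1 and O3-C4, the atom pairs that are to bond: the point at 25% of the stretch of the path in which the bonds change has an electronic energy at B3LYP-D3(BJ)/def2-SVP in the gas phase of 17.9 kcal/mol above the complex of the two partners, with 2.13 Å for C7-N1 (bond order 0.22), 2.32 Å for O3-C4 (0.15).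

Where does the transition state lie? 32% of the stretch of the path in which the bonds change lies before the transition state. At the transition state the two forming bonds stand, on average, at 22% of their change in bond order; under 40% counts as early and over 60% as late, so it is early; the per cent of the stretch measures something else, the place on the way.

How high is it? The calculation gives an 18.5 kcal/mol barrier at B3LYP-D3(BJ)/def2-SVP in the gas phase, in electronic energy, above the complex of the two partners. Beside it stands a 19.9 kcal/mol barrier at ωB97M-V/def2-TZVP//B3LYP-D3(BJ)/def2-SVP in the gas phase, in electronic energy, above the complex of the two partners.

Do C7-N1 and O3-C4 change together or one after the other? Along the path C7-N1 changes before O3-C4. C7-N1 reaches half of its change at 49% of the stretch of the path in which the bonds change, and O3-C4 reaches half of its change at 67% of that stretch. Along the path the bonds change in one stage.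

Now return to C7-N1 and O3-C4: the point at 97% of the stretch of the path in which the bonds change has an electronic energy at B3LYP-D3(BJ)/def2-SVP in the gas phase of 33.8 kcal/mol below the complex of the two partners, with 1.41 Å for C7-N1 (bond order 1.17), 1.45 Å for O3-C4 (1.03). At 97% of that stretch the path is not yet at its end: the energy there lies 10.6 kcal/mol above the minimum at the product end of the path. The calculation finds a -44.4 kcal/mol reaction energy at B3LYP-D3(BJ)/def2-SVP in the gas phase, in electronic energy, between the minima at the two ends of the path.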